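`CC1(C)[C@@H](C=O)[C@H:8]2[CH:3]=[CH:4][C@@H:6]1[C:1](=O)[O:5]2`

Notes on this one. Bonds to track: C6-C1 and C8-O5 both break in `CC1(C)[C@@H](C=O)[C@H:8]2[CH:3]=[CH:4][C@@H:6]1[C:1](=O)[O:5]2>>O=[C:1]=[O:5].CC1(C)[C@@H](C=O)[CH:8]=[CH:3][CH:4]=[CH:6]1`, and no pair of unbonded atoms gets joined. C6 and C8 are the bridgeheads of the reactant. One bridge is the ester unit, C1 with its carbonyl oxygen plus O5. A second is the alkene pair C3 and C4. The third carries the two methyl groups and the aldehyde group, with the aldehyde-bearing carbon next to C8. C1 and O5 leave as carbon dioxide, where O5-C1 rises to a double bond. In the remaining ring, C3-C8 rises to a double bond, C6-C4 rises to a double bond, and C4-C3 drops to a single bond. What stays behind is a six-membered carbon ring with two double bonds, still holding both methyl groups and the aldehyde group.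

The step drawn here, read from left to right, is a retro-Diels-Alder loss of carbon dioxide from the bicyclic adduct of a 2-pyrone and an alkene.

Open questions for the saddle point between these ends: how high is it, from which minimum is that height counted, and what happens to the number when the energy method changes?

What follows is electronic energy at ωB97M-V/def2-TZVP on geometries from B3LYP-D3(BJ)/def2-SVP in the gas phase wherever nothing else is named, with each barrier counted from the reactant at its lowest located minimum. Counted that way, the step costs a 41.0 kcal/mol barrier at ωB97M-V/def2-TZVP//B3LYP-D3(BJ)/def2-SVP in the gas phase, in electronic energy, above the reactant at its lowest located minimum.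

One molecule goes in here, so separated partners play no part in the count. The minimum at the reactant end of the path is a starting point of its own. From there, the climb comes out as a 39.5 kcal/mol barrier at ωB97M-V/def2-TZVP//B3LYP-D3(BJ)/def2-SVP in the gas phase, in electronic energy, above the minimum at the reactant end of the path.

Now keep the structures and swap the energy method. With the saddle point and the minima on both sides kept as optimised at B3LYP-D3(BJ)/def2-SVP, the barrier in electronic energy above the reactant at its lowest located minimum in the gas phase comes to 34.5 kcal/mol at B3LYP-D3(BJ)/def2-SVP, 33.4 kcal/mol at B3LYP-D3(BJ)/6-31G(d), 41.5 kcal/mol at M06-2X/def2-TZVP, 41.8 kcal/mol at ωB97X-D/def2-SVP and 41.0 kcal/mol at ωB97M-V/def2-TZVP.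

Next, each shift on its own. Changing the basis set alone, set against B3LYP-D3(BJ)/def2-SVP, B3LYP-D3(BJ)/6-31G(d)//B3LYP-D3(BJ)/def2-SVP lowers the barrier, counted from the reactant at its lowest located minimum, by 1.1 kcal/mol, both in electronic energy in the gas phase. With functional and basis set both swapped, set against B3LYP-D3(BJ)/def2-SVP, M06-2X/def2-TZVP//B3LYP-D3(BJ)/def2-SVP raises the barrier, counted from the reactant at its lowest located minimum, by 7.0 kcal/mol, both in electronic energy in the gas phase. With the functional swapped and the basis set kept, set against B3LYP-D3(BJ)/def2-SVP, ωB97X-D/def2-SVP//B3LYP-D3(BJ)/def2-SVP raises the barrier, counted from the reactant at its lowest located minimum, by 7.3 kcal/mol, both in electronic energy in the gas phase.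

That leaves where the step leads, carbon dioxide plus the ring.

The step shows a reaction energy of -8.8 kcal/mol at B3LYP-D3(BJ)/def2-SVP in the gas phase, in electronic energy, between the minima at the two ends of the path.

The step has a reaction energy of -5.3 kcal/mol at ωB97M-V/def2-TZVP//B3LYP-D3(BJ)/def2-SVP in the gas phase, in electronic energy, between the minima at the two ends of the path.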